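`O=[C:9]1[C@H:3]2[CH:8]=[C:2](C(F)(F)F)[C@@H:10]([O:11]1)[C:4](c1cccs1)=[CH:6]2>>O=[C:9]=[O:11].FC(F)(F)[c:2]1[cH:8][cH:3][cH:6][c:4](-c2cccs2)[cH:10]1`

`O=[C:9]1[C@H:3]2[CH:8]=[C:2](Cl)[C@@H:10]([O:11]1)[C:4](c1cccs1)=[CH:6]2>>O=[C:9]=[O:11].Cl[c:2]1[cH:8][cH:3][cH:6][c:4](-c2cccs2)[cH:10]1`

Taken from left to right as drawn, each of the two reactions is a retro-Diels-Alder loss of carbon dioxide from the bicyclic adduct of a 2-pyrone and an alkyne.

The trifluoromethyl member and the chloro member share one bicyclic skeleton and one thienyl group, bonded to C4. On the left-hand side of each stands a single molecule, in which the bridgehead carbons C3 and C10 are linked by three bridges: C8 and C2 with a carbon-carbon double bond, C6 and C4 with a second one, and C9 and O11 as an ester unit, with C9 bearing the carbonyl oxygen. On the right-hand side of each stand two molecules: carbon dioxide, made of C9, O11 and the carbonyl oxygen, and a benzene ring of C2, C8, C3, C6, C4 and C10. Two bonds break, C3-C9 and C10-O11, and no bond forms between atoms that were apart on the left. O11-C9 rises to a double bond. The ring bonds C3-C8, C3-C6, C2-C10 and C10-C4, drawn single on the left, gain double-bond character; C8-C2 and C6-C4, drawn double on the left, are bonds of the benzene ring on the right. The one group that is changed stands on C2: a trifluoromethyl group in the trifluoromethyl member, a chlorine atom in the chloro member. On the left-hand side, C2 is an atom of the double bond C8-C2 and lies next to C10, which carries O11; C8 stands between C2 and C3. On the right-hand side the group remains on C2 of the benzene ring, with C10 between C2 and C4.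

A difference of 1.0 kcal/mol or less is too close to call; above that, the lower reaction energy is the more negative or less positive one; the four numbers rest on the structures optimised in the gas phase; either member's reaction energy is a difference between the separate, relaxed molecules of the two sides: right-hand side less left-hand side; the four reaction energies are electronic energies, computed at B3LYP-D3(BJ)/def2-SVP. The trifluoromethyl member's reaction energy in the gas phase amounts to -46.1 kcal/mol, the chloro member's to -47.3 kcal/mol; the chloro member's reaction energy is the lower of the two, by 1.2 kcal/mol. Taken in a conductor-like polarizable continuum model of toluene, the reaction energy is -44.5 kcal/mol in the trifluoromethyl member's case and -45.8 kcal/mol in the chloro member's; the two differ by 1.3 kcal/mol, with the chloro member the lower. On paper, the chloro member's reaction forwards and the trifluoromethyl member's backwards add up to an exchange, whose energy is the chloro member's reaction energy less the trifluoromethyl member's. The trifluoromethyl member's reaction energy shifts by +1.6 kcal/mol between the gas phase and the conductor-like model of toluene; the chloro member's shifts by +1.5 kcal/mol; the difference reads -1.2 kcal/mol in the gas phase and -1.3 kcal/mol in the conductor-like model of toluene and so changes by 0.1 kcal/mol. Within the class (329 counted pairs from 247 reactions), the median shift of a reaction energy is 1.6 kcal/mol in size, the median change of a difference 0.1 kcal/mol; eight in ten differences change by 0.3 kcal/mol or less; of 250 pairs with a lower member in the gas phase, that member is still the lower in the conductor-like model of toluene in 242, the other one in none, and the call is too close in 8; this pair is one of the pairs counted for the class. Given a further pair from this class, estimate the difference in the conductor-like model of toluene by the one in the gas phase; eight times out of ten the two lie within 0.3 kcal/mol; in 242 of the 250 ranked pairs the lower member stays the same; a difference changes by 0.1 kcal/mol in the median, a reaction energy on its own shifts by 1.6 kcal/mol: at least twice as much; agreement between the two settings is counted; the accuracy of the continuum model is a separate matter. For this pair the rule is off by 0.1 kcal/mol, a miss within the 0.3 kcal/mol that covers eight pairs in ten; the ranking is the same both times: the chloro member lies lower in the gas phase and in the conductor-like model of toluene.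

How often such an estimate holds was counted on some computed cases of the class; for further cases it may hold less often.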